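`O=[c:6]1[o:7][c:1](-c2ccc(-c3c(F)c(F)c(F)c(F)c3F)s2)[n:5][s:8]1`

Both molecules carry the same five-membered ring. C1 bears the thiophene and sits between O7 and N5, while C6 bears the carbonyl oxygen and sits between O7 and S8. In the step, C1-O7 and S8-C6 break, carbon dioxide leaves, and the chain C1-N5-S8 stays on the thiophene: `O=[c:6]1[o:7][c:1](-c2ccc(-c3c(F)c(F)c(F)c(F)c3F)s2)[n:5][s:8]1>>O=[C:6]=[O:7].Fc1c(F)c(F)c(-c2ccc([C:1]#[N+:5][S-:8])s2)c(F)c1F`.

What differs between the two? The group on the thiophene's other carbon next to sulfur: pentafluorophenyl in `O=[c:6]1[o:7][c:1](-c2ccc(-c3c(F)c(F)c(F)c(F)c3F)s2)[n:5][s:8]1`, phenoxy in `O=[c:6]1[o:7][c:1](-c2ccc(Oc3ccccc3)s2)[n:5][s:8]1`. That group stands on no atom that gains or loses a bond, and on no neighbour of one; it sits further off, across the thiophene from C1.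

What should so distant a group do to the barrier? The forecaster reasoned that it could reach C1 only through conjugation across the thiophene. The forecaster argued that a group pushing density into C1 should lower the barrier, and that a group pulling density away should raise it. It expected the phenoxy oxygen to donate through the thiophene, and it expected the pentafluorophenyl group to drain that ring. The forecaster concluded that the phenoxy member would have the lower barrier, and that the distance from the breaking bonds would limit the gap.

The level is ωB97M-V/def2-TZVP//B3LYP-D3(BJ)/def2-SVP in the gas phase and the energies are given in electronic energy, unless something else is named; a barrier is counted from the minimum at the reactant end of the path. As to the order of the two members, the blind forecast that the phenoxy member would have the lower barrier holds: the barrier in electronic energy above the minimum at the reactant end of the path at ωB97M-V/def2-TZVP//B3LYP-D3(BJ)/def2-SVP in the gas phase for the phenoxy member, 40.3 kcal/mol, is lower than that for the pentafluorophenyl member, 42.8 kcal/mol. The blind forecast of 1.5 kcal/mol for the gap by which the phenoxy member would lie below the other, both barriers taken in electronic energy above the minimum at the reactant end of the path at ωB97M-V/def2-TZVP//B3LYP-D3(BJ)/def2-SVP in the gas phase, came out 1.0 kcal/mol too small, which counts as a hit.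

What separates the two members, then? From one to the other, the barrier in electronic energy above the minimum at the reactant end of the path at ωB97M-V/def2-TZVP//B3LYP-D3(BJ)/def2-SVP in the gas phase of the pentafluorophenyl member lies 2.5 kcal/mol above that of the phenoxy member.

How far have the bonds come at each transition state? Bond orders are Wiberg bond orders in the IAO basis, at B3LYP-D3(BJ)/def2-SVP. The thiophene stands on C1, and the bond to ask about next is C1-O7. The two members are about the same in the mean share of their change in bond order that the two breaking bonds have made and the share of its change in bond order that C1-O7 has made, all at the transition state.

That leaves the bond at the other end of the ring, S8-C6. Here the share of its change in bond order that S8-C6 has made at the transition state of the pentafluorophenyl member, 51%, is larger than that at the transition state of the phenoxy member, 45%.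

Which bond is further along within each member? At the transition state of the pentafluorophenyl member, C1-O7 is further along than S8-C6, and C1-O7 is further along than S8-C6 at the transition state of the phenoxy member.

How evenly do the two breaking bonds change? The synchronicity at the transition state of the pentafluorophenyl member, 0.82, is larger than that at the transition state of the phenoxy member, 0.76.

Where does the step end? The reaction energy in electronic energy between the minima at the two ends of the path at ωB97M-V/def2-TZVP//B3LYP-D3(BJ)/def2-SVP in the gas phase for the phenoxy member, 17.9 kcal/mol, and that for the pentafluorophenyl member, 18.0 kcal/mol, are about the same.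

How far does the effect on the barrier hang on the level? The phenoxy member has a barrier of 33.4 kcal/mol in electronic energy above the minimum at the reactant end of the path at B3LYP-D3(BJ)/def2-SVP in the gas phase for the phenoxy member. The pentafluorophenyl member has a barrier of 34.2 kcal/mol in electronic energy above the minimum at the reactant end of the path at B3LYP-D3(BJ)/def2-SVP in the gas phase for the pentafluorophenyl member.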